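Which of the two new bonds has come further at the transition state of this ring closure? Here is the step, so read it with me: `CS(=O)(=O)[N:4]=[N+:9]=[N-:5].COB(OC)[CH:6]=[CH2:3]>>COB(OC)[C@@H:6]1[N:4](S(C)(=O)=O)[N:9]=[N:5][CH2:3]1`. The step drawn here, read from left to right, is a 1,3-dipolar cycloaddition of an azide to an alkene. Partner A is `CS(=O)(=O)[N:4]=[N+:9]=[N-:5]`, which bears N4, N5 and N9, and partner B is `[CH2:3]=[CH:6]B(OC)OC`, which bears C3 and C6.

Look at the atoms. N4 carries the methylsulfonyl group, and C6 carries the boron with its two methoxy groups. N5 ends the chain of three nitrogens, with N9 in the middle, and C3 is the methylene end of the double bond. What has to happen? Two bonds form, N4-C6 and N5-C3, and the product holds a ring of five atoms. Nothing is drawn as breaking outright: N4-N9 drops to a single bond, and C6-C3 drops to a single bond. So your questions are these: how long are the new bonds at the saddle point, how far has each come, and what does the climb cost?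

Take the lengths. The optimised structure has N4-C6 at 2.20 Å and N5-C3 at 2.01 Å at the transition state. Now for the progress. Charges are IAO charges and bond orders are Wiberg bond orders in the IAO basis, at B3LYP-D3(BJ)/def2-SVP. N4-C6 has covered 30% of the way to its product bond order at the transition state, and N5-C3 has covered 45% of the way to its product bond order. Which one, then? N5-C3 is further along than N4-C6 at the transition state. What of the bonds giving up order? The saddle point has N4-N9 with a bond order of 1.37 at the transition state and C6-C3 with a bond order of 1.48. Where does it lie on the path? The transition state is early, and along the path the bonds change in one stage.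

Which partner hands over electrons? Partner B has given up 0.13 e of charge at the transition state, and partner A has taken up 0.13 e of charge at the transition state. Which orbital pair lies closer in energy? The gap from the HOMO of partner A to the LUMO of partner B at B3LYP-D3(BJ)/def2-SVP, 7.5 eV, is larger than the gap from the HOMO of partner B to the LUMO of partner A at B3LYP-D3(BJ)/def2-SVP, 5.2 eV.

Now the energies: before any number, note that unless something else is named, barriers are counted from the separated molecules and given in electronic energy, in the gas phase, at ωB97M-V/def2-TZVP//B3LYP-D3(BJ)/def2-SVP. What does it cost to bend each partner? The electronic distortion energy of partner A at B3LYP-D3(BJ)/def2-SVP in the gas phase, 27.2 kcal/mol, is larger than that of partner B, 6.0 kcal/mol. How high is the climb, then? The calculation gives a barrier of 15.3 kcal/mol at ωB97M-V/def2-TZVP//B3LYP-D3(BJ)/def2-SVP in the gas phase, in electronic energy, above the separated molecules. Where does the step end? It finishes with a reaction energy of -30.9 kcal/mol at ωB97M-V/def2-TZVP//B3LYP-D3(BJ)/def2-SVP in the gas phase, in electronic energy, between the separate, relaxed molecules of the two sides.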